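`C[C:8](C)(/[CH:2]=[CH:4]/C1CCCC1)[O:9][C:7]#[N:3]`

The bonds to make and break are N3-C4 and O9-C8, and I read them off the step as drawn: `C[C:8](C)(/[CH:2]=[CH:4]/C1CCCC1)[O:9][C:7]#[N:3]>>C[C:8](C)=[CH:2][C@@H:4](C1CCCC1)[N:3]=[C:7]=[O:9]`. I commit to that reading. N3-C4 forms. O9-C8 breaks. On the left, O9 links C8 to the cyano group, and C8 also carries two methyl groups. C4 carries a ring of five carbons. Now the neighbouring bonds. C7-O9 rises to a double bond. C8-C2 rises to a double bond. C2-C4 drops to a single bond. N3-C7 is drawn triple on the left and double on the right. The step drawn here, read from left to right, is a [3,3]-sigmatropic rearrangement of an allylic cyanate or thiocyanate to an isocyanate or isothiocyanate.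

I settle the geometry next. The saddle point and the minima on both sides were optimised at B3LYP-D3(BJ)/def2-SVP. At that saddle point the reacting atoms form a ring of six atoms: C8, O9, C7, N3, C4 and C2. Every other level I use is a single point on those geometries. Two questions stay open. How high is the barrier at each level? How far does each level stand from the geometry's own?

I need a convention before any energy. Unless something else is named, an energy here is an electronic energy at B3LYP-D3(BJ)/def2-SVP in the gas phase and a barrier is counted from the reactant at its lowest located minimum. My starting figure from the calculation is a barrier of 8.6 kcal/mol in electronic energy above the reactant at its lowest located minimum at B3LYP-D3(BJ)/def2-SVP in the gas phase. Now I keep the functional's name and change the basis set. That single point comes to a barrier of 8.2 kcal/mol in electronic energy above the reactant at its lowest located minimum at B3LYP-D3(BJ)/6-31G(d)//B3LYP-D3(BJ)/def2-SVP in the gas phase. Then I move on to the two remaining names, one at a time. The next single point brings a barrier of 14.5 kcal/mol in electronic energy above the reactant at its lowest located minimum at ωB97M-V/def2-TZVP//B3LYP-D3(BJ)/def2-SVP in the gas phase. The remaining one brings a barrier of 13.0 kcal/mol in electronic energy above the reactant at its lowest located minimum at ωB97X-D/6-311+G(d,p)//B3LYP-D3(BJ)/def2-SVP in the gas phase.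

Now the other end of the step, the product set against the reactant. I take the levels in the same order. The calculation opens with a -27.8 kcal/mol reaction energy in electronic energy between the reactant and the product, each at its lowest located minimum at B3LYP-D3(BJ)/def2-SVP in the gas phase. Next stands a -24.7 kcal/mol reaction energy in electronic energy between the reactant and the product, each at its lowest located minimum at B3LYP-D3(BJ)/6-31G(d)//B3LYP-D3(BJ)/def2-SVP in the gas phase. Then comes a -22.8 kcal/mol reaction energy in electronic energy between the reactant and the product, each at its lowest located minimum at ωB97M-V/def2-TZVP//B3LYP-D3(BJ)/def2-SVP in the gas phase. The remaining value is a -26.3 kcal/mol reaction energy in electronic energy between the reactant and the product, each at its lowest located minimum at ωB97X-D/6-311+G(d,p)//B3LYP-D3(BJ)/def2-SVP in the gas phase.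

That leaves the second question, and I go through the barriers one level at a time. I start with the changed basis set: set against B3LYP-D3(BJ)/def2-SVP, B3LYP-D3(BJ)/6-31G(d)//B3LYP-D3(BJ)/def2-SVP moves the barrier, counted from the reactant at its lowest located minimum, by 0.4 kcal/mol: the two values count as about the same; both barriers are in electronic energy in the gas phase. Next, set against B3LYP-D3(BJ)/def2-SVP, ωB97M-V/def2-TZVP//B3LYP-D3(BJ)/def2-SVP raises the barrier, counted from the reactant at its lowest located minimum, by 5.9 kcal/mol; both barriers are in electronic energy in the gas phase. And for the remaining name, set against B3LYP-D3(BJ)/def2-SVP, ωB97X-D/6-311+G(d,p)//B3LYP-D3(BJ)/def2-SVP raises the barrier, counted from the reactant at its lowest located minimum, by 4.4 kcal/mol; both barriers are in electronic energy in the gas phase.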